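In `O=[c:7]1[o:8][n:5][c:6]([CH2:2]c2ccc(-c3ccccc3F)cc2)[o:1]1>>O=[C:7]=[O:8].Fc1ccccc1-c1ccc([CH2:2][N:5]=[C:6]=[O:1])cc1`, which bonds have to change, and how high is the barrier for this step?

Start with the bonds. C2-N5 forms. C2-C6 breaks, N5-O8 breaks and C7-O1 breaks. In the same step C6-O1 rises to a double bond and O8-C7 rises to a double bond.

Now read the reactant, `O=[c:7]1[o:8][n:5][c:6]([CH2:2]c2ccc(-c3ccccc3F)cc2)[o:1]1`, round its ring. The ring has five atoms: two carbons, two oxygens and one nitrogen. C7 carries a carbonyl oxygen outside the ring and is bonded to O8 and to O1. O8 is bonded to N5, N5 is double-bonded to C6, and O1 joins C6 back to C7. Outside the ring, C6 bears the methylene carbon C2. C2 is attached to a benzene ring, which carries at its para position a second benzene ring with a fluorine beside the link between the two. None of the bonds in this biaryl part changes.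

Next, keep the count atom by atom. C6 gives up C2 and takes a second bond to O1, so it stays at four bonds, with double bonds to N5 and O1. N5 gives up O8 and takes C2, so it stays at three. C7 gives up O1 and takes a second bond to O8, so it also stays at four, with double bonds to O8 and to its carbonyl oxygen.

With N5-O8 and C7-O1 gone, the ring no longer exists, and the atoms part into two molecules. C7, O8 and the carbonyl oxygen leave as carbon dioxide, `O=C=O`. The rest is the isocyanate `[O:1]=[C:6]=[N:5][CH2:2]c1ccc(-c2ccccc2F)cc1`, where the chain runs from C2 through N5 and C6 to O1, and the biaryl part stays on C2. The double bond between N5 and C6 stands on both sides of the arrow.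

That leaves the height of the saddle point between these two ends.

No structure was relaxed in a solvent: each number there rests on single points at the gas-phase geometries and is set against the gas phase; energies are electronic, at B3LYP-D3(BJ)/def2-SVP, the barrier counted from the minimum at the reactant end of the path; 0.5 kcal/mol or less counts as about the same.

The calculation finds a barrier of 37.1 kcal/mol in the gas phase for this step.

In acetonitrile the conductor-like model raises the barrier by 1.2 kcal/mol and SMD raises it by 1.3 kcal/mol.

In toluene the conductor-like model raises the barrier by 0.6 kcal/mol and SMD raises it by 0.7 kcal/mol.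

In the conductor-like model the barrier comes out 0.6 kcal/mol higher in acetonitrile than in toluene.

The charges are IAO charges.

The labelled atoms are the methylene carbon C2 and the five ring atoms N5, C6, O1, C7 and O8, and at them C2-N5 forms, C2-C6 breaks, N5-O8 breaks, C7-O1 breaks, C6-O1 rises to a double bond and O8-C7 rises to a double bond.

Signs aside, the labelled atoms bear 0.33 e more charge at the transition state than at the reactant end of the path.

Of every 100 steps computed alike whose labelled atoms bear over 0.10 e more charge, signs aside, at the transition state, acetonitrile in the conductor-like model lowers the barrier in 62, leaves it about the same in 21 and raises it in 17: this step is one of the 17 with the higher barrier; in SMD acetonitrile raises this step's barrier.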